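`C1C[N+:6]([O-:7])=[CH:8]C1.CC[N:9]=[C:2]=[S:3]`

The nitrone is a ring of five atoms. Within it, N6 bears a formal positive charge and carries O7, which bears a formal negative charge, and N6 is double-bonded to C8. C8 carries one hydrogen and a methylene group of the ring; a second methylene group sits on N6, and a third joins those two. The isothiocyanate is an open chain: an ethyl group sits on N9, N9 is double-bonded to C2, and C2 is double-bonded to S3. The reaction as drawn is `C1C[N+:6]([O-:7])=[CH:8]C1.CC[N:9]=[C:2]=[S:3]>>CC/[N:9]=[C:2]1/[O:7][N:6]2CCC[C@H:8]2[S:3]1`.

As drawn, from left to right, this step is a 1,3-dipolar cycloaddition of a nitrone to an isothiocyanate. This way round at the carbon-sulfur double bond is one of several ways in which these two partners could add: at either double bond of the isothiocyanate group, and either way round at each; calculation alone does not settle which way such partners take in an experiment.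

Read from the drawing, two bonds form: C8-S3 and O7-C2. C8-N6 drops to a single bond, and S3-C2 drops to a single bond. The new ring runs through O7, N6, C8, S3 and C2, while N9 stays outside it, double-bonded to C2 and still bearing its ethyl group. C8 is a stereocentre in the product as drawn, holding N6, S3, a hydrogen and a ring methylene group. O7 now stands between N6 and C2, and both formal charges are gone.

Two questions stay open: where the transition state lies, and whether the two new bonds change together or one after the other. Throughout, unless the sentence names something else, read every energy as electronic energy at B3LYP-D3(BJ)/def2-SVP in the gas phase and every barrier as measured from the complex of the two partners. Further, by bond order is meant the Wiberg bond order in the IAO basis.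

Where, then, does the transition state lie? The transition state lies at 43% of the stretch of the path in which the bonds change. For the pairs C8, S3 and O7, C2, the point at 43% of the stretch of the path in which the bonds change has an electronic energy at B3LYP-D3(BJ)/def2-SVP in the gas phase of 20.7 kcal/mol above the complex of the two partners, with 2.78 Å for C8-S3 (bond order 0.17), 1.84 Å for O7-C2 (0.44). The climb comes out as a barrier that comes to 20.7 kcal/mol in electronic energy above the complex of the two partners at B3LYP-D3(BJ)/def2-SVP in the gas phase. Beside it stands a barrier that comes to 18.1 kcal/mol in electronic energy above the complex of the two partners at ωB97M-V/def2-TZVP//B3LYP-D3(BJ)/def2-SVP in the gas phase. How far have the bond changes come at this saddle point? Judged by how far the bond changes have come at the transition state, 31% on average (under 40% early, over 60% late), the transition state is early; the per cent of the stretch says where it lies on the way, which is another measure.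

Do the new bonds C8-S3 and O7-C2 change together or one after the other? Along the path O7-C2 changes before C8-S3. Which of the two has come further at the transition state? O7-C2 is further along than C8-S3 at the transition state. Taken one bond at a time, O7-C2 is half changed at 46% of the stretch of the path in which the bonds change, and C8-S3 is half changed at 68% of that stretch. The path runs in one stage.

The same two pairs of atoms, C8 with S3 and O7 with C2, come back into view here: the point at 98% of the stretch of the path in which the bonds change has an electronic energy at B3LYP-D3(BJ)/def2-SVP in the gas phase of 4.9 kcal/mol above the complex of the two partners, with 2.01 Å for C8-S3 (bond order 0.83), 1.40 Å for O7-C2 (0.96). The point at 98% of that stretch is not the path's end: its energy stands 4.9 kcal/mol above the minimum at the product end of the path. The calculation gives a 0.0 kcal/mol reaction energy in electronic energy between the minima at the two ends of the path at B3LYP-D3(BJ)/def2-SVP in the gas phase. On the same geometries the more reliable ωB97M-V/def2-TZVP gives this step a reaction energy of -9.4 kcal/mol.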